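`c1cncc([C:3]2([N+:4](=[O:7])[O-:1])CC[CH2:5]2)c1`

The bonds to be made and broken are H5-O1, H5-C5 and C3-N4, and they are read from the reaction as drawn: `c1cncc([C:3]2([N+:4](=[O:7])[O-:1])CC[CH2:5]2)c1>>[O:7]=[N:4][OH:1].c1cncc([C:3]2=[CH:5]CC2)c1`. As drawn, from left to right, this step is a five-centre loss of nitrous acid from a nitroalkane. The reactant is a cyclobutane in which C3 bears two substituents. One is the nitro group, attached through C3-N4. The other is a pyridine ring, attached through a carbon with one carbon between it and the ring nitrogen. In the nitro group, N4 carries a formal positive charge and is doubly bonded to O7 and singly bonded to O1, which carries a formal negative charge. C5 is a ring methylene carbon joined directly to C3, and H5 is one of its two hydrogens. In this step H5-C5 breaks and H5-O1 forms, which places H5 on O1. C3-N4 breaks as well, and N4, O1, O7 and H5 leave as one neutral molecule with no formal charges. In the ring product, C5-C3 rises to a double bond: the four-membered ring is now a cyclobutene, with C3 bearing the pyridine ring and C5 a single hydrogen.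

Measured from the reactant at its lowest located minimum, the two barriers share one level, B3LYP-D3(BJ)/def2-SVP, which also gave geometries and harmonic frequencies; the gas counts as ideal, 1 atm, 298.15 K; in this class one molecule passes through the saddle point. The Gibbs free energy of activation is the electronic barrier plus the changes in zero-point energy and thermal enthalpy, plus the entropy term, which is minus the temperature times the change in entropy. On this step a correction of -5.1 kcal/mol links the electronic barrier, 42.5 kcal/mol, to the barrier in free energy, 37.4 kcal/mol. Taken alone the entropy term amounts to -0.3 kcal/mol; with one molecule, translation is kept and rotation nearly so, and what changes is vibration. In the 94 steps counted for this class the median correction is -5.3 kcal/mol, four in five from -6.4 kcal/mol to -4.5 kcal/mol; this step's correction lies inside that range. Take 5.3 kcal/mol off a further step's electronic barrier to estimate its barrier in free energy; of the class's counted steps at least four in five lay within the margin, 1.1 kcal/mol. 42.5 kcal/mol less 5.3 kcal/mol leaves 37.2 kcal/mol; computed: 37.4 kcal/mol; the gap, 0.2 kcal/mol, lies inside the margin.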